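Let us begin with what the drawing gives us. The fluoro member is `CS[c:2]1o[cH:4][cH:7][cH:9]1.FC[CH:1]=[O:6]>>CS[C@@:2]12O[C@@H:4]([CH:7]=[CH:9]1)[O:6][C@@H:1]2CF`. The furan `CS[c:2]1[cH:9][cH:7][cH:4]o1` carries a methylthio group on C2, and C2 is one of the two ring carbons that take a new partner. The other is C4, joined to C2 through the ring oxygen, and it bears a hydrogen. The aldehyde `[O:6]=[CH:1]CF` brings C1 and O6 as its carbonyl, and C1 carries a methylene that bears the fluorine. In the 2-furyl member the aldehyde is `[O:6]=[CH:1]Cc1ccco1`: we have the same furan and the same carbonyl, and the methylene now bears a 2-furyl group. The one change we have made sits on the carbon next to C1, one bond away from the reacting atoms.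

On the board, C2-C1 forms and C4-O6 forms. C1-O6 drops to a single bond, C2-C9 and C7-C4 drop to single bonds, and C9-C7 rises to a double bond.

What does a forecaster make of these structures? The forecaster reasoned that the methylthio group would make the furan an electron-rich diene donating into the empty orbital of the carbonyl. Anything that lowered that orbital and made C1 more electrophilic should lower the barrier. The forecaster expected the fluorine to drain density from the carbonyl by its strong inductive pull. The 2-furyl group would be a weaker inductive acceptor, and the forecaster mistakenly thought it might even donate a little through its oxygen, though the methylene blocks conjugation with the carbonyl. The forecaster judged that the effect would act through only one saturated carbon. It concluded that the fluoro member would have the lower barrier by a gap clear but not dramatic.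

What follows is electronic energy at ωB97M-V/def2-TZVP on geometries from B3LYP-D3(BJ)/def2-SVP in the gas phase, with each barrier counted from the separated molecules, wherever nothing else is named. The members are compared by their exo transition states, and the endo ones are left out. On the direction of the effect, the blind forecast that the fluoro member would have the lower barrier holds: the barrier in electronic energy above the separated molecules at ωB97M-V/def2-TZVP//B3LYP-D3(BJ)/def2-SVP in the gas phase for the 2-furyl member, 27.0 kcal/mol, is higher than that for the fluoro member, 24.1 kcal/mol. The blind forecast of 2.0 kcal/mol for the gap by which the fluoro member would lie below the other, both barriers taken in electronic energy above the separated molecules at ωB97M-V/def2-TZVP//B3LYP-D3(BJ)/def2-SVP in the gas phase, came out 0.9 kcal/mol too small, which counts as a hit. Written as one difference, the barrier in electronic energy above the separated molecules at ωB97M-V/def2-TZVP//B3LYP-D3(BJ)/def2-SVP in the gas phase of the fluoro member lies 2.9 kcal/mol below that of the 2-furyl member.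

Now we look at each transition state. C1 is the atom beside the change, and C2-C1 is the bond we ask about, then C4-O6. For how far a bond has come, bond orders are Wiberg bond orders in the IAO basis, at B3LYP-D3(BJ)/def2-SVP. The two members are about the same in the C2-C1 distance, the C4-O6 distance, the share of its change in bond order that C2-C1 has made and the share of its change in bond order that C4-O6 has made, all at the transition state. Along the path as a whole, the transition state is central in both members.

Where does each reaction end? The fluoro product is `CS[C@@:2]12[CH:9]=[CH:7][C@@H:4]([O:6][C@@H:1]1CF)O2` and the 2-furyl product is `CS[C@:2]12[CH:9]=[CH:7][C@H:4]([O:6][C@H:1]1Cc1ccco1)O2`, each a bicycle with C9-C7 as its remaining ring double bond. At that end of the path, the reaction energy in electronic energy between the separate, relaxed molecules of the two sides at ωB97M-V/def2-TZVP//B3LYP-D3(BJ)/def2-SVP in the gas phase for the 2-furyl member, -0.7 kcal/mol, is higher than that for the fluoro member, -2.7 kcal/mol. Back at the barriers for a closing look, the barrier in electronic energy above the separated molecules at B3LYP-D3(BJ)/def2-SVP in the gas phase for the 2-furyl member, 25.6 kcal/mol, is higher than that for the fluoro member, 20.9 kcal/mol.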